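Which bonds change in `N[C:4](N)=[CH:5][NH:7][CH:8]=[O:9]>>N[C:4]1(N)[O:9][CH:8]2[CH:5]1[NH:7]2`, and what do the barriers of this step say for a next step of its class?

C4 carries two amino groups and a double bond to C5. C5 carries one hydrogen and N7, which itself bears one hydrogen. N7 is joined to C8, the carbon of a formyl group, and C8 has its own hydrogen and a double bond to O9.

Sorted by what happens to the bonds, this step stands with steps that start from one molecule, from a public data set, recomputed alike, in which likewise a carbon-carbon bond forms, a carbon-oxygen bond forms, a carbon-carbon double bond becomes a single bond and a carbon-oxygen double bond becomes a single bond. The class takes in which changing bonds share an atom and leaves out all else in a structure; in size the members go up to 9 non-hydrogen atoms.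

The reactant is an open chain, with a carbon-carbon double bond at one end and a carbon-oxygen double bond at the other, and N7 stands between them. In this one molecule the two ends of the chain bond to each other twice. C8-C5 forms between the formyl carbon and the carbon bearing N7, and C4-O9 forms between the formyl oxygen and the carbon bearing the amino groups. C4-C5 drops to a single bond, and C8-O9 drops to a single bond.

The product is bicyclic: a four-membered ring of C4, O9, C8 and C5 shares the new C8-C5 bond with a three-membered ring of C5, N7 and C8. C4 now bears both amino groups, O9 and C5, and O9 is an ether oxygen between C4 and C8.

Electronic energies in the gas phase, barriers from the minimum at the reactant end of the path; both levels on geometries from B3LYP-D3(BJ)/def2-SVP. 54.1 kcal/mol at M06-2X/def2-TZVP, 52.4 kcal/mol at ωB97M-V/def2-TZVP: this step's barrier moves by -1.7 kcal/mol between the two. The 118 steps of its class computed alike show -1.8 kcal/mol in the median for that change, eight of ten between -2.7 kcal/mol and -0.7 kcal/mol: this step lies inside that span. For a next step of this class computed alike, add the class's median to its barrier at M06-2X/def2-TZVP and allow 1.1 kcal/mol either way for the barrier at ωB97M-V/def2-TZVP: eight of ten or more of the counted steps lay inside. Left as it stands, this step's 54.1 kcal/mol at M06-2X/def2-TZVP lies 1.7 kcal/mol from its barrier at ωB97M-V/def2-TZVP; once the median is added the distance is 0.1 kcal/mol (the sum: 52.3 kcal/mol): within the allowance. This step belongs to the 118 steps counted.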